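Start at the ethyl end of `c1(-c2ccccc2)[nH]c([c:1](n1)[C:6]([N:5]([CH2:2]c1ccccc1)[CH2:3][C:4](=O)OCC)=[O:7])C(=O)O`, molecule A. You walk through the ester oxygen to carbonyl carbon C4, then to the methylene C3, and on to N5. That nitrogen also carries C2, a methylene leading to a phenyl ring. N5 is bonded to C6, the carbonyl carbon that holds O7 and joins C1 of an imidazole ring, which bears a phenyl group and a carboxylic acid. Now go to `[C:9](=[O:12])(/C=C/c1ccc(cc1)C)[N:8]([CH2:11][c:10]1cccs1)[CH2:13]C`, molecule B, and start from its methyl end. You pass a benzene ring and an alkene, then reach carbonyl carbon C9, which holds O12 and is bonded to N8. That nitrogen carries C11, a methylene leading through C10 into a thiophene ring, and C13, the methylene of an ethyl group.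

What motion do these drawings share? Each shows a turn about the bond from carbon to nitrogen of a tertiary amide. At each axis you find a carbonyl carbon and a nitrogen bearing a pair of methylene carbons. The differences lie in what hangs there: C6 is bonded to an aromatic ring and C9 to an alkene carbon, while the arms on N5 lead to an ester and a phenyl ring, and those on N8 to a thiophene ring and a methyl group.

Where do the values come from? A neural network potential named OrbMol v2 yielded geometries and energies. Follow molecule A first. The side of O7 of molecule A is held by C3 at the outset and by C2 at the finish. At the top C6-N5 of molecule A comes to 1.43 Å; it is 1.36 Å at the outset and 1.36 Å at the finish. A turn about C4-C3 of molecule A comes with the motion, and C6-C1 of molecule A turns as well on the way. Gas-phase electronic energy is meant, counted from the starting minimum. The path crosses a 19.8 kcal/mol barrier for molecule A. Each barrier comes from one starting conformer only. The end minus the start of molecule A is 0.8 kcal/mol, too little to call one the lower. The potential approximates ωB97M-V/def2-TZVPD.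

Turn now to the other drawing. C11 and C13 of molecule B trade places: C11 is on the side of O12 at the outset, C13 at the finish. C9-N8 of molecule B is 1.37 Å at the outset, 1.45 Å at the top and 1.37 Å at the finish. The group joined through N8-C11 of molecule B turns as well, and a turn about C11-C10 of molecule B comes with the motion. The path demands a climb of 14.2 kcal/mol to the saddle point for molecule B. End minus start of molecule B is 0.2 kcal/mol, too little to call one the lower.

Which climb is the cheaper? Molecule B passes over a barrier 5.6 kcal/mol lower than that of molecule A. Look back at the groups on C6 and C9. These are different molecules, so a gap in barrier need not come from the axis alone. And how far did the search go? A single transition state was found for each molecule, and others may exist.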